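A: Start with the drawing, `O[C:2](C[N:7]=[CH2:5])=[O:1]`. C2 is the carboxyl carbon: it carries a hydroxyl group, the carbonyl oxygen O1 and a methylene group. That methylene is bonded to the imine nitrogen N7, and N7 is double-bonded to the terminal methylene carbon C5.

B: And the product, `O[C:2]12C[N:7]1[CH2:5][O:1]2`?

A: C2-N7 forms and C5-O1 forms. C2-O1 drops to a single bond, and C5-N7 drops to a single bond. As drawn, the product is a bicycle. One ring has three members: C2, the linking methylene carbon and N7. The other ring has four members: C2, N7, C5 and O1. The hydroxyl group stays on C2.

B: What would one say from the structures alone?

A: A forecaster reasoned that the product with its two small rings should lie high above the reactant. From that it expected a late transition state. It reasoned that the lone pair on N7 should attack C2 as in an ordinary addition to a carbonyl group, so that C2-N7 would change before C5-O1. The forecaster thought that C5 and O1 would become reactive enough toward each other only after that attack. It therefore expected a single transition state but a path in two stages. The forecaster argued that a four-centre closure of two double bonds without a surrounding medium should cost a great deal of energy, and it guessed the barrier on that reasoning.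

B: Then let us walk the path. Conventions, please.

A: For the energies: unless something else is named, an energy here is an electronic energy at B3LYP-D3(BJ)/def2-SVP in the gas phase, and a barrier is counted from the minimum at the reactant end of the path. For the bonding, charges are IAO charges and bond orders are Wiberg bond orders in the IAO basis.

B: Where do the two new contacts stand near the start of the stretch?

A: Look at N7 against C2 and at O1 against C5: at 27% of the stretch of the path in which the bonds change the electronic energy at B3LYP-D3(BJ)/def2-SVP in the gas phase is 44.1 kcal/mol above the minimum at the reactant end of the path, with C2-N7 at 2.15 Å (bond order 0.03), C5-O1 at 1.88 Å (0.25).

B: How high is the top?

A: The calculation gives a 62.3 kcal/mol barrier in electronic energy above the minimum at the reactant end of the path at B3LYP-D3(BJ)/def2-SVP in the gas phase. A single-point energy on the same geometry yields a 59.5 kcal/mol barrier in electronic energy above the minimum at the reactant end of the path at ωB97M-V/def2-TZVP//B3LYP-D3(BJ)/def2-SVP in the gas phase.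

B: And the height set against the blind estimate?

A: The blind forecast of 49.0 kcal/mol for the barrier in electronic energy above the minimum at the reactant end of the path at B3LYP-D3(BJ)/def2-SVP in the gas phase came out 13.3 kcal/mol too low.

B: Where along the stretch does that top lie?

A: By the computed path, the transition state comes at 58% of the stretch of the path in which the bonds change. On its position: the blind forecast that the transition state would be late holds: judged by how far the bond changes have come, the transition state is late.

B: Which of the two new bonds has come further at that point?

A: The bond orders say that at the transition state, C5-O1 is further along than C2-N7. Concerning the midpoints of the two changes, C5-O1 is half changed at 41% of the stretch of the path in which the bonds change, while C2-N7 is half changed at 62% of that stretch.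

B: Does that fix a sequence?

A: Turning to the sequence: the blind forecast that C2-N7 would change before C5-O1 along the path stays open: the calculation does not settle it.

B: Is there any break in the progress?

A: As for the shape of the path, the forecast that the path would run in two stages does not hold: the path runs in one stage.

B: Then show me the same two contacts close to the product end.

A: With the four-membered ring of reacting atoms almost in its final form, at 96% of the stretch of the path in which the bonds change the electronic energy at B3LYP-D3(BJ)/def2-SVP in the gas phase is 54.5 kcal/mol above the minimum at the reactant end of the path, with C2-N7 at 1.62 Å (bond order 0.77), C5-O1 at 1.45 Å (0.91).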